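`Fc1ccc([C:9]#[N+:7][O-:2])cc1.C[C:6](F)=[CH2:3]>>C[C@:6]1(F)[C:9](c2ccc(F)cc2)=[N:7][O:2][CH2:3]1`

`C[Si](C)(C)[C:9]#[N+:7][O-:2].C[C:6](F)=[CH2:3]>>C[Si](C)(C)[C:9]1=[N:7][O:2][CH2:3][C@:6]1(C)F`

The two reactions drawn here belong to one class: read from left to right, each is a 1,3-dipolar cycloaddition of a nitrile oxide to an alkene.

In the 4-fluorophenyl member and the trimethylsilyl member alike, the alkene is the same: its C6 carries a fluorine atom and a methyl group, its C3 is a methylene end, and a double bond joins the two. The other partner in each case is a nitrile oxide with the atom chain C9, N7, O2: C9 is triple-bonded to N7, which bears a formal positive charge, and O2 bears a formal negative charge. In both reactions two bonds form, C9-C6 and O2-C3. C6-C3 drops to a single bond and C9-N7 drops to a double bond; the drawing shows no bond broken. The one group that differs sits directly on C9, a reacting atom that takes on the new bond to C6. In the 4-fluorophenyl member it is a benzene ring joined to C9 through one ring carbon, with a fluorine atom para to that carbon. In the trimethylsilyl member it is a silicon atom bearing three methyl groups and bonded to C9. Each product is a neutral ring of five atoms, C9, N7, O2, C3 and C6, with a double bond between C9 and N7. In that ring C6 holds the fluorine atom and the methyl group, and the varied group stays on C9.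

Both kinds of energy rest on the geometries computed at B3LYP-D3(BJ)/def2-SVP, and the harmonic frequencies are computed there too; which barrier is the lower is said only for gaps over 1.0 kcal/mol; the zero of both barriers is the separated molecules; every barrier below is computed at B3LYP-D3(BJ)/def2-SVP in the gas phase; a free energy here means 298.15 K and an ideal gas at 1 atm for every molecule; the free energy, unlike the electronic energy, counts that two separate molecules give up free motion to reach one saddle point.

In electronic energy one finds a barrier of 13.5 kcal/mol for the 4-fluorophenyl member and of 20.4 kcal/mol for the trimethylsilyl member; the gap is 6.9 kcal/mol, and the lower barrier is the 4-fluorophenyl member's.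

The 4-fluorophenyl member's barrier stands at 27.0 kcal/mol and the trimethylsilyl member's at 33.6 kcal/mol in free energy, a gap of 6.6 kcal/mol with the 4-fluorophenyl member as the lower.

From electronic energy to free energy the 4-fluorophenyl member's barrier moves by +13.5 kcal/mol and the trimethylsilyl member's by +13.2 kcal/mol; the trimethylsilyl member's barrier less the 4-fluorophenyl member's makes a gap of +6.9 kcal/mol before the change and of +6.6 kcal/mol after, a move of 0.3 kcal/mol.

With 781 pairs of 884 reactions of this class counted, a gap moves by 0.4 kcal/mol in the median where a barrier moves by 13.0 kcal/mol (sizes alone), and by 0.8 kcal/mol or less in eight pairs of ten; the order that is called in electronic energy, in 445 pairs, stands in free energy in 367, is turned round in none and is too close to call in 78; the count holds this pair too.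

For a further pair of this class, the gap in electronic energy carries over to free energy as it is, within 0.8 kcal/mol in eight cases of ten; a single barrier is another matter: its median move, 13.0 kcal/mol, is at least twice the gap's, 0.4 kcal/mol; none of these numbers says how accurate the harmonic treatment is.

This pair's gap moves by 0.3 kcal/mol, within the 0.8 kcal/mol that eight of ten keep; the 4-fluorophenyl member has the lower barrier in electronic energy and in free energy alike: the order holds.

How often such an estimate holds was counted on some computed cases of the class; for further cases it may hold less often.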